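`C[Si](C)(C)C[C@H:5]1[CH:8]=[CH:9][CH2:4]1`

Question: what has to happen to C5-C4, C5-C8, C8-C9 and C9-C4 in `C[Si](C)(C)C[C@H:5]1[CH:8]=[CH:9][CH2:4]1>>C[Si](C)(C)C/[CH:5]=[CH:8]/[CH:9]=[CH2:4]`, and how high is the barrier of this step? As drawn, from left to right, this step is an electrocyclic ring opening of a cyclobutene.

C5-C4 breaks. It is the ring bond that stands opposite the drawn double bond between C8 and C9. C8-C9 drops to a single bond. C5-C8 rises to a double bond, and C9-C4 rises to a double bond. All four bonds of the ring are therefore involved: the ring holds the four carbons C5, C8, C9 and C4 and nothing else. No pair of atoms that stands apart in the reactant becomes bonded, and no atom enters or leaves, so the product is an isomer of the reactant.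

C8 and C9 each carry one hydrogen, and C4 is a methylene carbon with two hydrogens. C5 is the only stereocentre of the reactant. It carries one hydrogen and the sole substituent of the ring, a trimethylsilylmethyl group: a methylene carbon joins C5 to a silicon atom, and that silicon bears three methyl groups. The silicon stands one atom away from the ring, and none of its bonds is among those that change.

The product `[CH2:4]=[CH:9]/[CH:8]=[CH:5]/C[Si](C)(C)C` is an open-chain diene with two new double bonds, one joining C5 to C8 and one joining C9 to C4. C5 has lost its stereocentre and bears the trimethylsilylmethyl group and one hydrogen, with that group and C9 drawn trans across the double bond. C4 is now a terminal methylene.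

The geometries come from B3LYP-D3(BJ)/def2-SVP; the barriers, electronic energies in the gas phase, count from the reactant at its lowest located minimum. 30.3 kcal/mol at B3LYP-D3(BJ)/def2-SVP, 32.9 kcal/mol at ωB97M-V/def2-TZVP: this step's barrier moves by +2.6 kcal/mol between the two. Among the 208 steps of its class computed alike the median move is +3.4 kcal/mol; between +1.7 kcal/mol and +4.7 kcal/mol lie eight of ten: this step lies inside that span. For a next step of this class computed alike: add the class's median to the barrier at B3LYP-D3(BJ)/def2-SVP and allow for 1.7 kcal/mol: so near the sum came to the barrier at ωB97M-V/def2-TZVP in eight of ten or more of these steps. Held against this step: the sum, 33.7 kcal/mol, lies 0.8 kcal/mol from the barrier at ωB97M-V/def2-TZVP, 32.9 kcal/mol: inside the allowance.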